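`C[N:9]([CH2:6][CH:8]=[CH2:4])[C:2](OC(F)(F)F)=[CH2:3]>>C/[N:9]=[C:2](/OC(F)(F)F)[CH2:3][CH2:4][CH:8]=[CH2:6]`

`C[N:9]([CH2:6][CH:8]=[CH2:4])[C:2](c1ccccn1)=[CH2:3]>>C/[N:9]=[C:2](/c1ccccn1)[CH2:3][CH2:4][CH:8]=[CH2:6]`

Taken from left to right as drawn, the one reaction is a Claisen-type [3,3]-sigmatropic rearrangement of an allyl vinyl or allyl aryl ether, sulfide or amine and so is the other.

Swap one group and one substrate becomes the other: the trifluoromethoxy member has a trifluoromethoxy group on C2, and the 2-pyridyl member has a 2-pyridyl ring there. The left-hand side of each reaction is a tertiary amine. N9 holds a methyl group, C2 and the allyl chain of C6, C8 and C4, with C8 double-bonded to C4, and C2 is double-bonded to the methylene end C3. The right-hand side of each is an open-chain imine. N9 is double-bonded to C2, C2 is linked through C3 and C4 to C8, and C8 is double-bonded to the methylene end C6. The right-hand side has a new bond, C3-C4, and N9-C6 is gone. As drawn, C2-N9 rises to a double bond and so does C6-C8; C3-C2 drops to a single bond and so does C8-C4. On both sides the changed group sits directly on C2, an atom whose own bonds change, and next to C3 and N9. The trifluoromethoxy group is joined to C2 through its oxygen, the 2-pyridyl group through the ring carbon beside the ring nitrogen.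

One definition serves both members: right-hand side less left-hand side, taken between the reactant and the product, each at its lowest located minimum; neither the kind of energy nor the medium changes: each number is an electronic reaction energy in the gas phase; at neither level is a structure relaxed again: reactants and products stand as optimised at B3LYP-D3(BJ)/def2-SVP; lower means more negative or less positive, and a lower member is named only where the two differ by more than 1.0 kcal/mol.

The reaction energies at M06-2X/def2-TZVP are -11.9 kcal/mol (the trifluoromethoxy member) and -9.0 kcal/mol (the 2-pyridyl member), so that the trifluoromethoxy member lies 2.9 kcal/mol lower.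

At ωB97M-V/def2-TZVP, -13.2 kcal/mol is computed as the reaction energy of the trifluoromethoxy member, -10.2 kcal/mol as that of the 2-pyridyl member; the difference comes to 3.0 kcal/mol, and the lower value belongs to the trifluoromethoxy member.

The difference, the 2-pyridyl member's reaction energy less the trifluoromethoxy member's, is what a formal exchange would cost or give: the 2-pyridyl member's reaction forwards together with the trifluoromethoxy member's backwards.

The trifluoromethoxy member's reaction energy shifts by -1.3 kcal/mol between M06-2X/def2-TZVP and ωB97M-V/def2-TZVP; the 2-pyridyl member's shifts by -1.2 kcal/mol; the difference between the two changes by 0.1 kcal/mol, from +2.9 kcal/mol to +3.0 kcal/mol.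

In this class, where 1,459 pairs of 1,490 reactions are counted, one reaction energy shifts by 2.6 kcal/mol and a pair's difference by 0.3 kcal/mol (median sizes); in eight pairs out of ten the difference changes by 0.5 kcal/mol at most; ranking is possible at M06-2X/def2-TZVP for 1,037 pairs: at ωB97M-V/def2-TZVP the ranking comes out the same in 982, opposite in none, too close to call in 55; this pair is part of that count.

For a pair of the class that was not counted, take the difference as it stands at M06-2X/def2-TZVP and use that value at ωB97M-V/def2-TZVP: eight pairs out of ten stay within 0.5 kcal/mol; in 982 of the 1,037 ranked pairs the lower member stays the same; one reaction energy alone shifts by 2.6 kcal/mol in the median, at least double the 0.3 kcal/mol of a difference; the counts compare one setting with the other and give no verdict on either level.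

Held against that rule, this pair's difference changes by 0.1 kcal/mol, within the rule's 0.5 kcal/mol; at M06-2X/def2-TZVP as at ωB97M-V/def2-TZVP, the lower reaction energy belongs to the trifluoromethoxy member.

How often such an estimate holds was counted on some computed cases of the class; for further cases it may hold less often.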